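Student: How far apart do the two barrier figures for a step like this one stand, which way does the correction run, and what margin do I keep on a further step?

Tutor: In `O=[C:4]=[N:9]CO.C=[CH:1]C>>C=[C:1](C)[C:4](=O)[NH:9]CO`, a hydroxymethyl group sits on N9, and N9 is double-bonded to C4, the central carbon of the isocyanate `O=[C:4]=[N:9]CO`, which also carries a doubly bonded oxygen. On the other side, C1 of propene `C=[CH:1]C` carries a methyl group, a doubly bonded methylene end and the hydrogen H1. The steps classed with this one are steps that start from two molecules, taken from a public data set and computed anew; they share one pattern of bonds with it: a carbon-carbon bond forms, a hydrogen-nitrogen bond forms, a carbon-hydrogen bond breaks and a carbon-nitrogen double bond becomes a single bond. Membership goes by the changing bonds and by which of them share an atom, not by what else the molecules bear; the largest member has 10 non-hydrogen atoms. Now the step itself, between those named atoms. C4-C1 forms, a new bond between the central carbon of the isocyanate and the inner carbon of the alkene. H1 changes partner: C1-H1 breaks and N9-H1 forms. N9-C4 drops to a single bond. At the saddle point C1, H1, N9 and C4 form a ring of four atoms. What is new in the product `C=[C:1](C)[C:4](=O)[NH:9]CO` is its amide group: C4 now bears C1, N9 and the oxygen, N9 bears the former H1, C4 and the hydroxymethyl group, and C1 bears C4 where H1 stood. The two barriers are taken from the separated molecules; one level serves throughout, B3LYP-D3(BJ)/def2-SVP, for geometries and harmonic frequencies too; free energies are for ideal gases at 1 atm each, 298.15 K; in this class two molecules meet at the saddle point. Zero-point energy, thermal enthalpy and entropy all change on the way up; the first two changes, and minus the temperature times the third, make the electronic barrier a free energy of activation. A correction of +10.8 kcal/mol leads from this step's barrier of 54.2 kcal/mol in electronic energy to 65.0 kcal/mol in free energy. Two molecules become one unit at the saddle point, so free motion turns into vibration: the entropy term alone comes to +13.2 kcal/mol. The class is counted over 75 steps: their median correction is +9.0 kcal/mol, and four in five of them fall between +7.4 kcal/mol and +11.2 kcal/mol; the step told here lies inside that range. The rule to carry over: electronic barrier plus 9.0 kcal/mol gives the barrier in free energy, within 2.2 kcal/mol for at least four in five counted steps. Tried on this step: 54.2 kcal/mol and 9.0 kcal/mol add up to 63.2 kcal/mol; the calculation gives 65.0 kcal/mol: 1.8 kcal/mol off, inside the margin.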